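In `C[c:4]1nc[cH:8][n:3][n:6]1.CC(C)(C)[C:7]#[CH:2]>>CC(C)(C)[c:7]1[cH:8]cn[c:4](C)[cH:2]1.[N:3]#[N:6]`, a methyl group sits on C4 of the ring and a hydrogen on C8, while a tert-butyl group sits on C7 of the alkyne and a hydrogen on C2.

As drawn, from left to right, this step is a Diels-Alder reaction of a triazine or pyridazine with an alkyne in which dinitrogen leaves in the same kinetic step. From the saddle point the path followed at this level leads down to the aromatic ring and dinitrogen and passes the bicyclic adduct's geometry without stopping at a minimum.

What are the two molecules? `C[c:4]1nc[cH:8][n:3][n:6]1` is a triazine, a six-membered ring of three nitrogens and three carbons. In it N3 and N6 are bonded to each other, N6 is bonded to C4, and N3 is bonded to C8. C4 also bears the third ring nitrogen, and C8 a ring carbon with its hydrogen. `[CH:2]#[C:7]C(C)(C)C` is a terminal alkyne, with its triple bond between C2 and C7.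

Which bonds change? C4-C2 forms and C8-C7 forms. C4-N6 breaks and N3-C8 breaks. N3 and N6 leave the ring as dinitrogen, `N#N`.

What is new in the product? `C[c:4]1[cH:2][c:7](C(C)(C)C)[cH:8]cn1` is a pyridine, and its six-membered ring holds C2 and C7 between C4 and C8. C4 now bears the methyl group, the ring nitrogen and C2. C7 bears the tert-butyl group, C2 and C8. C2 and C8 each bear a hydrogen.

One level throughout, B3LYP-D3(BJ)/def2-SVP, geometries and harmonic frequencies included; 298.15 K, ideal gases at 1 atm each; in this class two molecules meet at the saddle point; each barrier is taken from the separated molecules. Zero-point energy, thermal enthalpy and entropy all change on the way up; the first two changes, and minus the temperature times the third, make the electronic barrier a free energy of activation. A correction of +14.0 kcal/mol leads from this step's barrier of 20.5 kcal/mol in electronic energy to 34.5 kcal/mol in free energy. By itself the entropy term is +13.7 kcal/mol: two molecules that moved freely are one unit at the saddle point, and that motion is now vibration.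

296 steps of the class are counted: their median correction is +14.1 kcal/mol, and four of five run from +12.9 kcal/mol to +15.4 kcal/mol; this step's correction lies inside that range. The electronic barrier of a further step, raised by 14.1 kcal/mol, estimates the barrier in free energy; the margin, 1.3 kcal/mol, was enough for at least four in five counted steps. Tried on this step: 20.5 kcal/mol and 14.1 kcal/mol add up to 34.6 kcal/mol; the calculation gives 34.5 kcal/mol: 0.1 kcal/mol off, inside the margin.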